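`CC(C)(C)[N+:5](=[CH2:6])[O-:8].O=C[CH:2]=[CH2:1]>>CC(C)(C)[N:5]1[CH2:6][CH2:1][C@@H:2](C=O)[O:8]1`

`c1ccc([N+:5](=[CH2:6])[O-:8])cc1.O=C[CH:2]=[CH2:1]>>O=C[C@@H:2]1[O:8][N:5](c2ccccc2)[CH2:6][CH2:1]1`

One class holds both reactions shown: taken from left to right as drawn, either one is a 1,3-dipolar cycloaddition of a nitrone to an alkene.

The single change between the two structures is the group on N5: a tert-butyl group in the tert-butyl member, a phenyl ring in the phenyl member. On the left-hand side of each reaction stand two separate molecules. One is the nitrone, in which N5 carries the varied group, a double bond to the methylene carbon C6 and a single bond to O8; N5 bears a formal positive charge and O8 a formal negative one. The other is the alkene, with a double bond between the terminal carbon C1 and C2, and a formyl group on C2. On the right-hand side stands one molecule, with a ring of five atoms running N5, C6, C1, C2, O8 and back to N5. For both members, C6-C1 forms and O8-C2 forms. C6-N5 drops to a single bond, C1-C2 drops to a single bond, and the two formal charges are gone. The varied group sits directly on N5 on both sides. On the left-hand side, N5 is an atom of the double bond to C6; on the right-hand side, N5 is a ring atom next to C6 and O8.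

Both reaction energies are defined alike: the difference between the separate, relaxed molecules of the two sides, with the left-hand side subtracted; lower means more negative or less positive, and a lower member is named only where the two differ by more than 1.0 kcal/mol; the reaction energies compared are electronic ones, for the gas phase; the same structures, those optimised at B3LYP-D3(BJ)/def2-SVP, are used at both levels.

Taken at B3LYP-D3(BJ)/def2-SVP, the reaction energy is -29.3 kcal/mol in the tert-butyl member's case and -34.4 kcal/mol in the phenyl member's: the phenyl member is lower in reaction energy by 5.1 kcal/mol.

The tert-butyl member's reaction energy at ωB97M-V/def2-TZVP amounts to -33.7 kcal/mol, the phenyl member's to -37.3 kcal/mol; the phenyl member's reaction energy is the lower of the two, by 3.6 kcal/mol.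

The difference, the phenyl member's reaction energy less the tert-butyl member's, is itself a reaction energy: that of a formal exchange, the phenyl member's reaction run forwards and the tert-butyl member's run backwards.

Between B3LYP-D3(BJ)/def2-SVP and ωB97M-V/def2-TZVP the shifts in reaction energy are -4.4 kcal/mol for the tert-butyl member, -2.9 kcal/mol for the phenyl member; the difference was -5.1 kcal/mol and becomes -3.6 kcal/mol: a change of 1.5 kcal/mol.

The count for this class covers 534 pairs built from 643 reactions: by size, reaction energies shift by 3.7 kcal/mol in the median and differences change by 0.8 kcal/mol; eight in ten differences change by no more than 1.6 kcal/mol; for the 385 pairs that can be ranked at B3LYP-D3(BJ)/def2-SVP, the ranking at ωB97M-V/def2-TZVP is the same in 341, reversed in 1 and too close to call in 43; this pair was itself counted for the class.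

If a pair is a new one of this class, estimate the difference at ωB97M-V/def2-TZVP by the one at B3LYP-D3(BJ)/def2-SVP; eight times out of ten the two lie within 1.6 kcal/mol; of the 385 ranked pairs the ranking survives in 341; one reaction energy alone shifts by 3.7 kcal/mol in the median, at least double the 0.8 kcal/mol of a difference; what is measured is the change of level, not the error of either level.

Carried over unchanged, this pair's difference would be off by 1.5 kcal/mol, within the 1.6 kcal/mol allowed; and the phenyl member keeps the lower reaction energy from B3LYP-D3(BJ)/def2-SVP to ωB97M-V/def2-TZVP.

How often such an estimate holds was counted on some computed cases of the class; for further cases it may hold less often.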